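`CC(=O)[c:8]1[cH:1][cH:5][cH:10][c:4]([O:13][CH2:9][CH:6]=[CH2:12])[cH:2]1>>CC(=O)[C:8]1=[CH:1][CH:5]=[CH:10][C:4](=[O:13])[C@H:2]1[CH2:12][CH:6]=[CH2:9]` Which atom of the allyl ether group changes its charge by the greatest amount toward negative on the way to the transition state? The reactant is a benzene ring that bears an acetyl group and, meta to it, an allyloxy group. The product is a cyclohexadienone with the allyl group on the ring carbon between the ketone carbon and the acetyl-bearing carbon. One bond forms, C2-C12, and one bond breaks, O13-C9. The transition state has a chair shape.

The IAO charges on the labelled atoms, at B3LYP-D3(BJ)/def2-SVP, in e, each at the reactant end of the path, at the transition state and at the product end: C2 -0.15, -0.14, -0.16; C4 0.20, 0.27, 0.35; O13 -0.33, -0.44, -0.40; C9 -0.04, -0.14, -0.29; C6 -0.14, -0.16, -0.11; C12 -0.29, -0.20, -0.22; C10 -0.19, -0.17, -0.17; C5 -0.13, -0.13, -0.11; C1 -0.16, -0.14, -0.13; C8 -0.05, -0.05, -0.02. O13 is the ether oxygen, joined to the ring on one side and to the allyl methylene C9 on the other, and the two largest shifts toward negative charge among the labelled atoms on the way to the transition state are O13's and C9's: 0.11 e and 0.10 e. By the transition state about half of the shift in charge on the labelled atoms has taken place.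

The Wiberg bond orders (IAO basis, at B3LYP-D3(BJ)/def2-SVP) of the bonds that change, again at the reactant end of the path, the transition state and the product end: C2-C12 0.00, 0.37, 0.93; O13-C9 0.94, 0.30, 0.00; C4-O13 1.06, 1.44, 1.80; C9-C6 1.02, 1.51, 1.96; C2-C4 1.36, 1.19, 0.96; C6-C12 1.97, 1.43, 1.04; C8-C2 1.40, 1.22, 1.01; C4-C10 1.36, 1.19, 1.06; C10-C5 1.42, 1.58, 1.74; C5-C1 1.45, 1.29, 1.15; C1-C8 1.37, 1.50, 1.70. O13-C9 is the ether bond to the allyl methylene, and C2-C12 joins the terminal alkene carbon of the allyl group to the ring carbon next to the oxygen-bearing one; among the bonds that form or break the one furthest along at the transition state is O13-C9, which breaks, at 68% of its change in bond order; the one least far along is C2-C12, which forms, at 40%. At O13 two of the changing bonds meet, the one to the ring carbon C4 and the one to C9, and C9 in turn also holds the bond to the middle allyl carbon C6. Reactant end of the path, transition state, product end: in that order, the sum of the Wiberg orders of the changing bonds that end at one atom: O13 (O13-C9 and C4-O13): 2.00, 1.74, 1.80, the transition state's neither the lowest nor the highest of the three by as much as 0.10; C9 (O13-C9 and C9-C6): 1.96, 1.81, 1.96, the transition state's the lowest of the three. For the passage of the allyl group from the ether oxygen to the ring carbon, the calculation gives a barrier in electronic energy above the reactant at its lowest located minimum at ωB97M-V/def2-TZVP//B3LYP-D3(BJ)/def2-SVP in the gas phase that comes to 39.2 kcal/mol.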